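Groups first. `[CH:7]1=[C:6](Oc2ccccc2)[CH2:1]O[CH2:8]1` is a five-membered ring with one oxygen, a dihydrofuran, and a phenoxy group stands on C6, an alkene carbon. C1 is the methylene carbon next to C6; C8 is the methylene carbon next to the other alkene carbon, C7, which bears one hydrogen. The ring oxygen links C1 and C8, and each of these two carbons carries two hydrogens, among them H1 on C1 and H8 on C8. Drawn in full, with labels: `c1ccc(O[C:6]2=[CH:7][CH2:8]O[CH2:1]2)cc1>>c1ccc(O[c:6]2[cH:7][cH:8]o[cH:1]2)cc1.[H][H]`. As drawn, from left to right, this step is a loss of dihydrogen from a five-membered ring (a 1,4-elimination across the ring). The right-hand side holds two molecules: `c1ccc(O[c:6]2[cH:7][cH:8]o[cH:1]2)cc1`, a furan with a phenoxy group, and `[H][H]`, dihydrogen. H1-C1 breaks and C8-H8 breaks, and the new bond is H1-H8, between the two hydrogens taken from the ring. Each of C1 and C8 starts as a saturated carbon with two hydrogens and ends as a ring carbon with one. Written with alternating bonds, the product ring has its double bonds in new places: C1-C6 rises to a double bond, C7-C8 rises to a double bond, and C6-C7, the one double bond of the reactant's ring, drops to a single bond. Throughout this class one molecule becomes two; the two reaction energies told here are taken between the separate, relaxed molecules of the two sides, as the product side's energy less the reactant side's; the level is B3LYP-D3(BJ)/def2-SVP in the gas phase, for geometries and harmonic frequencies too; 298.15 K, every species an ideal gas at 1 atm. A correction of -13.6 kcal/mol leads from this step's reaction energy of 16.0 kcal/mol in electronic energy to 2.4 kcal/mol in free energy. By itself the entropy term is -7.3 kcal/mol: each of the two products has translation and rotation of its own, where the one reactant had a single share; the rest of the correction, -6.3 kcal/mol, is zero-point energy and thermal enthalpy. Leaving the class aside and counting all 8,144 computed steps in which one molecule becomes two, none larger than 24 non-hydrogen atoms, the corrections centre on a median of -15.1 kcal/mol, with four in five between -17.1 kcal/mol and -13.3 kcal/mol; without a class to go by, the estimate is the electronic reaction energy less 15.1 kcal/mol, give or take 2.0 kcal/mol. The margin is too narrow for some kinds of splitting, though, which take off about 18 kcal/mol. The 210 steps counted for this class have their median correction at -14.7 kcal/mol, and four in five of the corrections lie between -15.8 kcal/mol and -14.0 kcal/mol; the step told here stands over that range. The class's rule gives a further step's reaction energy in free energy as its electronic reaction energy less 14.7 kcal/mol, give or take 1.1 kcal/mol (how far that range reaches from its median); a margin here is on the correction alone, not on the reaction energy's own accuracy. Worked on this step, the rule by the count of molecules gives 0.9 kcal/mol; computed: 2.4 kcal/mol; 1.5 kcal/mol apart, inside the count's margin of 2.0 kcal/mol. The class's rule, worked likewise: 16.0 kcal/mol less 14.7 kcal/mol gives 1.3 kcal/mol, 1.1 kcal/mol from the computed 2.4 kcal/mol, inside the class's margin of 1.1 kcal/mol; of the two the class's rule lands nearer; since the class's margin is the longer side of the class's range, a step beyond the end nearer the median can still lie inside that margin.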